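`C/[CH:9]=[CH:4]/[CH-:7][N+:2]#[C:1]c1ccc([N+](=O)[O-])cc1>>C[C@@H:9]1[CH:4]=[CH:7][N:2]=[C:1]1c1ccc([N+](=O)[O-])cc1`

`C/[CH:9]=[CH:4]/[CH-:7][N+:2]#[C:1]c1ccc(F)cc1>>C[C@H:9]1[CH:4]=[CH:7][N:2]=[C:1]1c1ccc(F)cc1`

The two reactions drawn here belong to one class: read from left to right, each is a 1,5-electrocyclisation of a C-vinyl nitrile ylide.

The single change between the two structures is one substituent on the benzene ring attached to C1: the 4-nitrophenyl member has a nitro group there, the 4-fluorophenyl member a fluorine atom. The rest of each reactant is the same open chain. A methyl group sits on C9, C9 is double-bonded to C4, and C4 is singly bonded to C7. C7 carries one hydrogen and a formal negative charge. It is bonded to N2, which carries a formal positive charge, and N2 is triple-bonded to C1.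

In both members, the five atoms C1, N2, C7, C4 and C9 end up in one ring. C1-C9 forms, and this new bond joins the two ends of the chain. No bond is drawn as breaking outright. C4-C9 drops to a single bond, and C7-C4 rises to a double bond. C1-N2 is drawn triple in the reactant and double in the product.

The changed group is not on a reacting atom. The benzene ring is bonded to C1, which takes part in the new bond, and the nitro group or fluorine atom stands at the para position of that ring. Each product is a neutral five-membered ring of four carbons and one nitrogen, with the aryl group on C1 and the methyl group and one hydrogen on C9.

The numbers compared are electronic energies at B3LYP-D3(BJ)/def2-SVP; the zero of both barriers is the reactant at its lowest located minimum; no structure is optimised anew in the solvent model: the geometries are the gas-phase ones; at 1.0 kcal/mol or less a gap counts as too close to call. For the 4-nitrophenyl member the barrier in the gas phase is 12.5 kcal/mol, for the 4-fluorophenyl member it is 12.0 kcal/mol; at 0.5 kcal/mol apart the two are too close to call. The barriers in a conductor-like polarizable continuum model of acetonitrile are 12.9 kcal/mol for the 4-nitrophenyl member and 11.7 kcal/mol for the 4-fluorophenyl member, a gap of 1.2 kcal/mol with the 4-fluorophenyl member as the lower. The 4-nitrophenyl member's barrier moves by +0.4 kcal/mol from the gas phase to the conductor-like model of acetonitrile, the 4-fluorophenyl member's by -0.3 kcal/mol; the gap between the two, counted as the 4-fluorophenyl member's barrier less the 4-nitrophenyl member's, changes from -0.5 kcal/mol to -1.2 kcal/mol, by 0.7 kcal/mol. For the 117 pairs counted in this class, which 104 reactions make up, the median size of a barrier's move is 0.3 kcal/mol, that of a gap's move 0.3 kcal/mol; 0.5 kcal/mol or less is the move of eight gaps in ten; where the gap is called in the gas phase, in 58 pairs, the order holds in the conductor-like model of acetonitrile in 49, turns in none and is too close to call in 9; this pair is among those counted. With a further pair of the class in view, the gap in the conductor-like model of acetonitrile is estimated as the gap in the gas phase, plus or minus 0.5 kcal/mol in eight cases of ten; the barriers themselves move no further in this class: 0.3 kcal/mol in the median against 0.3 kcal/mol; these numbers leave aside how near the continuum model comes to the truth. This pair's gap moves by 0.7 kcal/mol, beyond the allowance of 0.5 kcal/mol; the order of the two is too close to call in the gas phase and called in the conductor-like model of acetonitrile, with the 4-fluorophenyl member the lower.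

How often such an estimate holds was counted on some computed cases of the class; for further cases it may hold less often.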